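What happens to the atoms in this step, and how far does its barrier depend on the calculation behind it?

Look first at what sits on the atoms of `C[C@@H:9]1[CH2:6][C:5](=O)[N:8]1C>>C[CH:9]=[CH2:6].C[N:8]=[C:5]=O`: C9 carries a methyl group and one hydrogen, C6 two hydrogens, C5 a carbonyl oxygen, and N8 a methyl group. As drawn, from left to right, this step is a [2+2] cycloreversion of a beta-lactam to an alkene and an isocyanate. The reactant `C[C@@H:9]1[CH2:6][C:5](=O)[N:8]1C` is a four-membered ring, closed through C5, C6, C9 and N8, and C9 is its stereocentre. Two ring bonds break: C6-C5 and C9-N8. In the alkene `[CH2:6]=[CH:9]C`, C6-C9 rises to a double bond, with C6 now a methylene end. In the isocyanate `C[N:8]=[C:5]=O`, N8-C5 rises to a double bond, and C5 now bears two double bonds, one to N8 and one to its oxygen.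

Gas phase, electronic energies, barriers from the reactant at its lowest located minimum; the geometries come from B3LYP-D3(BJ)/def2-SVP. 55.0 kcal/mol at B3LYP-D3(BJ)/def2-SVP, 49.8 kcal/mol at B3LYP-D3(BJ)/def2-TZVP: this step's barrier moves by -5.2 kcal/mol between the two. Its class, 43 steps computed alike, has a median of -4.8 kcal/mol for that change, with eight of ten from -5.3 kcal/mol to -4.2 kcal/mol: this step lies inside that span. For a next step of this class computed alike: add the class's median to the barrier at B3LYP-D3(BJ)/def2-SVP and allow for 0.6 kcal/mol: in eight of ten or more of these steps the sum lay that near the barrier at B3LYP-D3(BJ)/def2-TZVP. Taken as it is, this step's barrier at B3LYP-D3(BJ)/def2-SVP misses the one at B3LYP-D3(BJ)/def2-TZVP by 5.2 kcal/mol; the class's median added gives a sum of 50.2 kcal/mol, 0.4 kcal/mol away: within the allowance. This step is itself among the 43 steps counted.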